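`[H]/N=[C:7](/N)[O:5]C[CH:1]=[O:6]`

The bonds to be made and broken lie among four atoms, C1, O5, O6 and C7, in the reaction `[H]/N=[C:7](/N)[O:5]C[CH:1]=[O:6]>>[H]/N=[C:7](/N)[O:6][CH:1]1C[O:5]1`. This step is classed by the bonds that change in it: two carbon-oxygen bonds form, a carbon-oxygen bond breaks and a carbon-oxygen double bond becomes a single bond; the other members are steps that start from one molecule, taken from two public data sets and computed anew, that share this pattern. Of a structure only the changing bonds, and which of them have an atom in common, decide on membership; 10 non-hydrogen atoms is the largest member's size. The reactant is a single open-chain molecule with two functional ends joined by one methylene carbon. At one end stands C7, the carbon of an isourea unit, which bears an imine nitrogen with its hydrogen, an amino nitrogen and the oxygen O5. O5 links C7 to the methylene carbon. At the other end stands the aldehyde group, whose carbon C1 is bonded to the methylene carbon, to one hydrogen and, by a double bond, to O6. In the step, C7-O5 breaks and C7-O6 forms, which moves the isourea unit from O5 to the carbonyl oxygen. C1-O5 forms, and C1-O6 drops to a single bond. At the saddle point the reacting atoms C1, O5, C7 and O6 form a ring of four atoms. New in the product is a three-membered ring of C1, O5 and the methylene carbon, an epoxide. Its carbon C1 now bears O6 outside the ring, and O6 links that ring to C7. Both barriers are electronic energies in the gas phase, counted from the minimum at the reactant end of the path, on geometries from B3LYP-D3(BJ)/def2-SVP. At M06-2X/def2-TZVP this step's barrier is 72.4 kcal/mol, at ωB97M-V/def2-TZVP 69.4 kcal/mol: a move by -3.0 kcal/mol. Over 72 steps of the class, computed alike, that change has a median of -3.0 kcal/mol; its middle eight tenths run from -3.9 kcal/mol to -2.4 kcal/mol: this step lies inside that span. What carries over to a next step computed alike is the barrier at M06-2X/def2-TZVP plus the class's median, with an allowance of 0.9 kcal/mol, as an estimate of the barrier at ωB97M-V/def2-TZVP: the sum lay that near in eight of ten or more of the steps counted. Two distances for this step: 3.0 kcal/mol between its barriers at M06-2X/def2-TZVP and at ωB97M-V/def2-TZVP as they stand, 0.0 kcal/mol once the median is added (69.4 kcal/mol): the latter is within the allowance. This step is itself among the 72 steps counted.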